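The starting material is an allyl vinyl sulfide: sulfur joins an allyl group to the inner carbon of a terminal alkene, and that same carbon carries a trifluoroacetyl group. The product is a thioketone with a butenyl chain next to the keto group.

`O=C(C(F)(F)F)[C:7]([S:3][CH2:1][CH:4]=[CH2:8])=[CH2:6]>>O=C(C(F)(F)F)[C:7](=[S:3])[CH2:6][CH2:8][CH:4]=[CH2:1]`

One bond forms, C6-C8, and one bond breaks, S3-C1. The reacting atoms make a ring of six at the transition state, in a boat shape.

Atom by atom, the IAO charge, at B3LYP-D3(BJ)/def2-SVP, in e at the reactant end of the path, then at the transition state, then at the product end: C6 -0.27, -0.25, -0.25; C7 -0.15, -0.17, -0.08; S3 0.19, 0.02, 0.04; C1 -0.33, -0.25, -0.29; C4 -0.12, -0.11, -0.13; C8 -0.29, -0.24, -0.23.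

S3 is the sulfur that links the allyl methylene group to the vinyl carbon, and in the product it is the sulfur of the thioketone. In the calculation, among the labelled atoms S3 has become more negative by 0.17 e on the way to the transition state, more than any other. By the transition state the larger part of the shift in charge on the labelled atoms has taken place.

Again reactant end, transition state, product end of the path: the Wiberg orders (IAO basis, at B3LYP-D3(BJ)/def2-SVP) of the bonds that change: C6-C8 0.00, 0.44, 0.97; S3-C1 0.98, 0.43, 0.00; C7-S3 1.06, 1.38, 1.85; C1-C4 1.04, 1.47, 1.97; C6-C7 1.78, 1.41, 1.03; C4-C8 1.96, 1.42, 1.03.

C6 is the methylene end of the vinyl group and C8 is the methylene end of the allyl group; in the product these two carbons sit side by side in the chain. At the saddle point, in the mode that belongs to the single imaginary frequency of 393i cm-1 at the transition state, C6-C8 has the largest share of the stretching of the two forming and breaking bonds: 73%.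

S3 holds two of the changing bonds, the one to the allyl carbon C1 and the one to the vinyl carbon C7. The Wiberg orders of an atom's own changing bonds, summed at the reactant end of the path, then at the transition state, then at the product end: S3 (S3-C1 and C7-S3): 2.04, 1.81, 1.85, with a value at the transition state that is neither its lowest nor its highest by as much as 0.10.

For the rearrangement of this sulfide to the thioketone the computed result is a barrier of 32.6 kcal/mol in electronic energy above the reactant at its lowest located minimum at ωB97M-V/def2-TZVP//B3LYP-D3(BJ)/def2-SVP in the gas phase.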